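The question: which bonds change, and between which atoms, in the step `[CH2:9]=[N+:5]=[N-:7].C[C:8](C1CC1)=[CH2:3]>>C[C@:8]1(C2CC2)[N:7]=[N:5][CH2:9][CH2:3]1`, and what barrier does the calculation give for it? As drawn, from left to right, this step is a 1,3-dipolar cycloaddition of a diazo compound to an alkene.

On the diazo side, C9 bears two hydrogens and no other group. It is doubly bonded to N5, which carries the formal positive charge, and N5 is doubly bonded to the terminal atom N7, which carries the formal negative charge. On the alkene side, the two ends of the double bond C3-C8 differ. C3 is a methylene end with two hydrogens. C8 bears a methyl group and a cyclopropyl group and has no hydrogen. These two groups sit directly on a reacting atom, and the three-membered ring of the cyclopropyl group is attached to C8 by a single bond.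

Two bonds form in this step. C9-C3 is a new bond, which joins the carbon of the diazo compound to the methylene end of the alkene. N7-C8 is the other new bond, which joins the terminal nitrogen to the substituted end of the alkene. C9-N5 drops to a single bond, and C3-C8 drops to a single bond. N5-N7 is drawn as a double bond on both sides of the arrow. What is new in the product is an uncharged five-membered ring that holds this nitrogen-nitrogen double bond; in it, C8 bears N7, C3, the methyl group and the cyclopropyl group, and C9 and C3 are methylene groups bonded to each other.

Geometries from B3LYP-D3(BJ)/def2-SVP; on them electronic energies in the gas phase, barriers from the separated molecules. From B3LYP-D3(BJ)/def2-SVP to B3LYP-D3(BJ)/def2-TZVP this step's barrier goes from 13.6 kcal/mol to 16.0 kcal/mol: by +2.4 kcal/mol. The class's own record, 633 steps computed alike: a median move of +2.9 kcal/mol, eight of ten from +2.1 kcal/mol to +4.3 kcal/mol: this step lies inside that span. A next step of this class computed alike: its barrier at B3LYP-D3(BJ)/def2-SVP plus the class's median, give or take 1.4 kcal/mol, is what to expect at B3LYP-D3(BJ)/def2-TZVP: it held in eight of ten or more of these steps. This step's own sum, 16.5 kcal/mol, misses its barrier at B3LYP-D3(BJ)/def2-TZVP by 0.5 kcal/mol: within the allowance.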